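`O=c1o[cH:2][cH:8][cH:3][cH:1]1.Cc1ccc([CH:6]=[CH2:5])cc1>>Cc1ccc([C@H:6]2[C@@H:1]3C(=O)O[C@@H:2]([CH:8]=[CH:3]3)[CH2:5]2)cc1`

`O=c1o[cH:2][cH:8][cH:3][cH:1]1.COB(OC)[CH:6]=[CH2:5]>>COB(OC)[C@H:6]1[C@@H:1]2C(=O)O[C@@H:2]([CH:8]=[CH:3]2)[CH2:5]1`

The two reactions drawn here belong to one class: read from left to right, each is a Diels-Alder reaction of a 2-pyrone with an alkene.

Same in the 4-methylphenyl member and the dimethoxyboryl member: the pyrone. It is a six-membered ring with one ring oxygen and, bonded to that oxygen, a carbonyl carbon. Going round from the carbonyl carbon, the ring runs C1, C3, C8, C2, then the ring oxygen, and each of those four carbons carries one hydrogen. So C1 sits next to the carbonyl carbon and C2 next to the ring oxygen. The double bonds of the diene are drawn at C1-C3 and C8-C2. The alkene partner has its double bond at C6-C5, and C5 is a methylene end.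

C1-C6 forms and C2-C5 forms. No bond breaks. C1-C3 drops to a single bond, C8-C2 drops to a single bond, C6-C5 drops to a single bond, and C3-C8 rises to a double bond.

The one change is the group on C6. In the 4-methylphenyl member, C6 carries a benzene ring with a methyl group para to the point of attachment. In the dimethoxyboryl member, C6 carries a boron atom bearing two methoxy groups. In both, the group sits directly on an atom that gains a bond.

Both products are bridged bicyclic lactones, each with a new six-membered all-carbon ring. The carbonyl carbon and ring oxygen now bridge C1 and C2. A second bridge runs through C3 and C8, a third through C6 and C5, and the group stays on C6.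

One set of geometries, from the gas phase, serves both media; which barrier is the lower is said only for gaps over 1.0 kcal/mol; for either member a barrier is the height above the separated molecules; all barriers here are electronic energies from one level, B3LYP-D3(BJ)/def2-SVP.

For the 4-methylphenyl member the barrier in the gas phase is 13.3 kcal/mol, for the dimethoxyboryl member it is 10.0 kcal/mol; the gap is 3.3 kcal/mol, and the lower barrier is the dimethoxyboryl member's.

In a conductor-like polarizable continuum model of acetonitrile one finds a barrier of 13.3 kcal/mol for the 4-methylphenyl member and of 10.7 kcal/mol for the dimethoxyboryl member, a gap of 2.6 kcal/mol with the dimethoxyboryl member as the lower.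

The change from the gas phase to the conductor-like model of acetonitrile moves the 4-methylphenyl member's barrier by 0.0 kcal/mol and the dimethoxyboryl member's by +0.7 kcal/mol; with its sign, as the dimethoxyboryl member's barrier less the 4-methylphenyl member's, the gap reads -3.3 kcal/mol and then -2.6 kcal/mol: a move of 0.7 kcal/mol.

Over 178 counted pairs, made of 125 reactions of this class, by size, the median move is 0.6 kcal/mol for a barrier and 0.7 kcal/mol for a gap, and eight gaps of ten move by 1.2 kcal/mol or less; the order that is called in the gas phase, in 128 pairs, stands in the conductor-like model of acetonitrile in 111, is turned round in none and is too close to call in 17; this pair is one of those counted.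

When a further pair of the class is taken up, what the gap is in the gas phase serves as the estimate in the conductor-like model of acetonitrile, and eight of ten stay within 1.2 kcal/mol of that; a barrier's own median move, 0.6 kcal/mol, does not exceed a gap's 0.7 kcal/mol; these numbers are on the change of medium alone, not on how true the continuum model is.

For this pair the gap's move is 0.7 kcal/mol: within the 1.2 kcal/mol that covers eight cases of ten; the pair's order holds: the dimethoxyboryl member has the lower barrier in the gas phase and in the conductor-like model of acetonitrile.

How often such an estimate holds was counted on some computed cases of the class; for further cases it may hold less often.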